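The bonds to be made and broken stand in the drawn step `O=[S@@:1]1[CH2:9][CH:4]=[CH:2][C@H:3](c2ccccc2Cl)[O:6]1>>O=[S:1]=[O:6].Clc1ccccc1/[CH:3]=[CH:2]/[CH:4]=[CH2:9]`: C9-S1 and C3-O6 break, and no new bond joins atoms that were apart. The step drawn here, read from left to right, is a retro-hetero-Diels-Alder loss of sulfur dioxide from a sultine to a diene. The reactant, `O=[S@@:1]1[CH2:9][CH:4]=[CH:2][C@H:3](c2ccccc2Cl)[O:6]1`, is a six-membered ring whose atoms run S1, C9, C4, C2, C3, O6 and back to S1. S1 carries an exocyclic oxygen by a double bond and has single bonds to C9 and O6. C9 is a methylene carbon. C4 and C2 each bear one hydrogen and share the only carbon-carbon double bond of the ring. C3 bears one hydrogen and an ortho-chlorophenyl group, and it is a stereocentre, as is S1. One product is sulfur dioxide, `O=[S:1]=[O:6]`, in which S1 holds O6 and the exocyclic oxygen of the reactant. The other is the open-chain diene `[CH2:9]=[CH:4]/[CH:2]=[CH:3]/c1ccccc1Cl`, whose chain C9, C4, C2, C3 ends in a methylene group at C9 and in the ortho-chlorophenyl group at C3. On the product side, O6-S1, C9-C4 and C2-C3 each rise to a double bond, and C4-C2 drops to a single bond. The C2-C3 double bond is drawn with the E configuration, and neither product has a stereocentre. By reaction energy is meant the difference between the separate, relaxed molecules of the two sides; the energies are electronic, in the gas phase; the geometries come from B3LYP-D3(BJ)/def2-SVP and stay the same at both levels. For this step the calculation gives a reaction energy of 7.4 kcal/mol at M06-2X/def2-TZVP and of 6.2 kcal/mol at ωB97M-V/def2-TZVP, a shift of -1.2 kcal/mol. For this class (326 counted steps), the shift has a median of -2.0 kcal/mol, eight of ten from -2.5 kcal/mol to -1.1 kcal/mol; among those counted, this step lies inside that span. For a further step of this class, the reaction energy at ωB97M-V/def2-TZVP is estimated as the one at M06-2X/def2-TZVP less 2.0 kcal/mol; 0.9 kcal/mol is the margin (how far that span reaches from its median); what the margin covers is the shift's spread among the counted steps, not the error of either level. On this step: 7.4 kcal/mol less 2.0 kcal/mol gives 5.4 kcal/mol; the value computed at ωB97M-V/def2-TZVP is 6.2 kcal/mol, a gap of 0.8 kcal/mol, inside the margin.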